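The forecaster could see two drawn structures, the bonds that change, the level of theory and the medium. It could see no energy, no length and no bond order from the calculation. The reactant is `[H]/N=[C:5](\[N:8]=[C:6](\N)O)[CH2:9]O` and the product is `N=[C:5]=[N:8][C:6](N)(O)[CH2:9]O`.

What do the drawings alone say? The hydroxymethyl carbon C9 is attached to C5 in the reactant and to C6 in the product. C9-C5 breaks and C9-C6 forms. N8 bridges C5 and C6 on both sides of the arrow. No bond to hydrogen changes. In the reactant C6 bears an amino and a hydroxyl group and is doubly bonded to N8. In the product C6 has four single bonds, and C5 stands between two double bonds to nitrogen.

How did the forecaster get from there to a barrier? The forecaster pictured a shift of an alkyl group across three atoms, with C9 partly bonded to both ends. It reasoned that such a shift would have poor orbital overlap and should be costly. It thought that the hydroxyl group on the migrating carbon would give no real help. The forecaster argued that the product should lie above the reactant, since the conjugation through N8 would be given up and C5 would become a cumulated carbon. The forecaster concluded that both effects should push the barrier up.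

What did it make of the saddle point? The forecaster inferred that an energetically unfavourable step should have a late transition state. It expected the forming bond to be the shorter of the two, and it expected both to be long.

Now the optimised saddle point. The reacting atoms C9, C5, N8 and C6 form a ring of four atoms there, and the structure has a single imaginary frequency of 679i cm-1. The new bond comes out with C9-C6 at 2.17 Å at the transition state. On this distance, the forecast of 2.05 Å for C9-C6 was 0.12 Å too short, which counts as a hit.

The bond being given up is next, and the geometry has C9-C5 at 2.23 Å. The forecast of 2.15 Å for C9-C5 was 0.08 Å too short, which counts as a hit.

How far have the two bonds come? A convention is needed here: the bond orders are of Wiberg's kind, in the IAO basis and the charges are IAO charges, at B3LYP-D3(BJ)/def2-SVP. By this count, C9-C6 has made 36% of its change in bond order at the transition state, and C9-C5 has made 72% of its change in bond order. For the pair, the two forming and breaking bonds have made 54% of their change in bond order on average. As to where the saddle point stands on the path, the blind forecast that the transition state would be late does not hold: this is a central transition state.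

How high is the climb? For the energies, the level is ωB97M-V/def2-TZVP//B3LYP-D3(BJ)/def2-SVP in the gas phase and the energies are given in electronic energy, unless something else is named; a barrier is counted from the minimum at the reactant end of the path. The end points are separated by a reaction energy in electronic energy between the minima at the two ends of the path at ωB97M-V/def2-TZVP//B3LYP-D3(BJ)/def2-SVP in the gas phase that comes to 16.0 kcal/mol. Reaching the saddle point takes a barrier in electronic energy above the minimum at the reactant end of the path at ωB97M-V/def2-TZVP//B3LYP-D3(BJ)/def2-SVP in the gas phase that comes to 85.5 kcal/mol. Set against this value, the blind forecast of 55.0 kcal/mol for the barrier in electronic energy above the minimum at the reactant end of the path at ωB97M-V/def2-TZVP//B3LYP-D3(BJ)/def2-SVP in the gas phase was 30.5 kcal/mol too low.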